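One group is all that separates the two reactions: the amino nitrogen on the cyano group carries a phenyl group in one member and an ethyl group in the other, and a methyl group in both. The phenyl member is drawn as `[CH2:6]=[N+:2]=[N-:4].CN(c1ccccc1)[C:1]#[N:8]>>CN(c1ccccc1)[C:1]1=[N:8][N:4]=[N:2][CH2:6]1`. The ethyl member has `CCN(C)[C:1]#[N:8]` as its partner for `C=[N+]=[N-]`.

Where does the change sit? In both partners C1 is the carbon of the cyano group and N8 its nitrogen, while C6 is the methylene end of the other molecule and N4 its terminal nitrogen. Two new bonds form, C6-C1 and N4-N8, and a ring of five atoms closes. C1-N8 drops to a double bond and C6-N2 drops to a single bond. The amino nitrogen is bonded to C1 and takes no part in these changes. The varied group stands on that nitrogen, one atom removed from a reacting carbon.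

Three things are open. What does a group at that distance do to the barrier? What happens at the transition state to the bond at C1, and to the bond at N4? Where does each reaction end?

The barrier comes first. Energies are given in electronic energy at ωB97M-V/def2-TZVP//B3LYP-D3(BJ)/def2-SVP in the gas phase, unless something else is named, and a barrier is counted from the separated molecules. From the ethyl member to the phenyl member the barrier in electronic energy above the separated molecules at ωB97M-V/def2-TZVP//B3LYP-D3(BJ)/def2-SVP in the gas phase goes up by 1.6 kcal/mol, from 21.1 kcal/mol to 22.7 kcal/mol.

Now the transition states, starting from the carbon next to the change. How long is the forming bond at C1? C6-C1 at the transition state of the phenyl member, 2.04 Å, is shorter than that bond at the transition state of the ethyl member, 2.09 Å. The optimised structures show lengths of 2.04 Å for C6-C1 and 2.34 Å for N4-N8 at the transition state of the phenyl member and lengths of 2.09 Å for C6-C1 and 2.32 Å for N4-N8 at the transition state of the ethyl member.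

What about the other new bond, and the charges on the four atoms that gain new partners? By bond order is meant the Wiberg bond order in the IAO basis, by charge the IAO charge, at B3LYP-D3(BJ)/def2-SVP. The two members are about the same in the N4-N8 distance, the charge on C6, the charge on N4, the charge on C1 and the charge on N8, all at the transition state.

Where on the path do the saddle points stand? The transition state is early in both members.

The remaining question is where each reaction ends. The phenyl member closes to `CN([C:1]1=[N:8][N:4]=[N:2][CH2:6]1)c1ccccc1` and the ethyl member to `CCN(C)[C:1]1=[N:8][N:4]=[N:2][CH2:6]1`, each with C1 now doubly bonded to N8 in the new ring. The reaction energy in electronic energy between the separate, relaxed molecules of the two sides at ωB97M-V/def2-TZVP//B3LYP-D3(BJ)/def2-SVP in the gas phase for the ethyl member, -26.9 kcal/mol, is lower than that for the phenyl member, -24.5 kcal/mol.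

One other pair of barriers remains. The barrier in electronic energy above the separated molecules at B3LYP-D3(BJ)/def2-SVP in the gas phase for the phenyl member, 19.2 kcal/mol, is higher than that for the ethyl member, 18.1 kcal/mol.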